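On seeing `N[C@H:1]1[NH:9][C@H:4](O)[NH:2]1>>[H]/[N:9]=[CH:4]\O.[H]/[N:2]=[CH:1]\N` the forecaster thought of a cycloreversion, a four-membered ring splitting into two fragments.

The drawn structures make the bookkeeping plain. The ring holds two carbons and two nitrogens in alternation, running from C1 to N9, on to C4 and N2, and back to C1, so each carbon is bonded to both nitrogens. An amino group stands on C1 and a hydroxyl group on C4. C1-N9 and C4-N2 break, and C4-N9 and C1-N2 each rise to a double bond. The fragment `[H]/[N:9]=[CH:4]\O` keeps the hydroxyl group, and the fragment `[H]/[N:2]=[CH:1]\N` keeps the amino group.

The forecaster reasoned that a synchronous cleavage of two sigma bonds in such a ring should be electronically unfavourable. It reasoned that the two bonds should break asynchronously through a stretched and partly zwitterionic structure. It argued that stretching C1-N9 would place positive character on C1, where the amino group should give strong lone-pair donation. It thought that stretching C4-N2 would place that character on C4, where the hydroxyl group should be a weaker donor. The forecaster expected C1-N9 to be considerably longer at the transition state, and it expected C4-N2 to be only modestly elongated from its ring value. The forecaster mistakenly reasoned that trading two single bonds for two pi bonds should in itself release energy; such a trade normally costs energy, though conjugation and relief of ring strain can repay it. The forecaster concluded that the transition state should be central overall because the step should release energy while one bond still needed heavy stretching. For the barrier it reasoned that breaking two carbon-nitrogen bonds should cost energy, and that the amino and hydroxyl groups should bring the cost below that of a hydrocarbon analogue. The forecaster pictured a polar path, and it reasoned that this path should also help to lower the barrier.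

The optimised saddle point has a single imaginary frequency of 717i cm-1, and the path has a single stage. How is the motion divided between the two breaking bonds? C4-N2 makes up 63% of the stretching of the two breaking bonds in the imaginary mode, while C1-N9 makes up 37% of the stretching of the two breaking bonds in the imaginary mode.

The geometries give the next answer, and C4-N2 is the bond to consider. The calculation has C4-N2 at 1.46 Å at the reactant end of the path, then C4-N2 at 1.62 Å at the transition state. The forecast of 1.75 Å for C4-N2 is 0.13 Å longer than the calculated value and counts as a hit.

The other breaking bond is C1-N9. Its geometries show C1-N9 at 1.48 Å at the reactant end of the path, then C1-N9 at 2.32 Å at the transition state. For this bond, the forecast of 2.25 Å for C1-N9 is 0.07 Å shorter than the calculated value and counts as a hit. C1-N9 at the transition state, 2.32 Å, is longer than C4-N2, 1.62 Å.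

The bonding at the saddle point comes next. By bond order is meant the Wiberg bond order in the IAO basis, by charge the IAO charge, at B3LYP-D3(BJ)/def2-SVP. The two breaking bonds appear with a C4-N2 bond order of 0.70 at the transition state and a C1-N9 bond order of 0.26. The two bonds that stay in the fragments, C4-N9 and C1-N2, appear with a C4-N9 bond order of 1.22 and a C1-N2 bond order of 1.29. C4-N2 has made 30% of its change in bond order, and C1-N9 has made 74% of its change in bond order. At the transition state, C1-N9 is further along than C4-N2. On average the two breaking bonds stand at 52% of their change in bond order at the transition state. As to the look of the saddle point, the blind forecast that the transition state would be central holds: this is a central transition state.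

The charges on the two ring nitrogens can be read in the same way, from the reactant end to the saddle point. N9 carries a charge of -0.47 e on N9 at the reactant end of the path, then a charge of -0.73 e on N9 at the transition state. N2 carries a charge of -0.45 e on N2 at the reactant end of the path, then a charge of -0.42 e on N2 at the transition state.

What remains is the energy of the step. What follows is electronic energy at ωB97M-V/def2-TZVP on geometries from B3LYP-D3(BJ)/def2-SVP in the gas phase wherever nothing else is named, with each barrier counted from the minimum at the reactant end of the path. The step as a whole comes out with a reaction energy of -11.5 kcal/mol in electronic energy between the minima at the two ends of the path at ωB97M-V/def2-TZVP//B3LYP-D3(BJ)/def2-SVP in the gas phase. How high is the climb to the saddle point? On the geometries optimised at B3LYP-D3(BJ)/def2-SVP, the saddle point's and those of the minima on both sides, the barrier in electronic energy above the minimum at the reactant end of the path in the gas phase comes to 47.2 kcal/mol at B3LYP-D3(BJ)/def2-SVP, 49.3 kcal/mol at M06-2X/def2-TZVP and 49.4 kcal/mol at ωB97M-V/def2-TZVP. The blind forecast of 33.0 kcal/mol for the barrier in electronic energy above the minimum at the reactant end of the path at ωB97M-V/def2-TZVP//B3LYP-D3(BJ)/def2-SVP in the gas phase lies 16.4 kcal/mol under the calculated value.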